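As drawn, `[H]/[N:5]=[CH:3]/NC(C)=O>>CC(=O)N[C-:3]=[NH2+:5]` starts from a formamidine whose reacting atoms are C3, N5 and H3: C3 carries H3 and is doubly bonded to N5, its third neighbour is the nitrogen of an acetamide unit, and N5 carries one further hydrogen. The steps classed with this one are steps that start from one molecule, taken from two public data sets and computed anew; they share one pattern of bonds with it: a hydrogen-nitrogen bond forms and a carbon-hydrogen bond breaks. Membership goes by the changing bonds and by which of them share an atom, not by what else the molecule bears; the largest member has 9 non-hydrogen atoms.

The molecule is an open chain with one carbon between its two nitrogens, and that carbon is C3. N5 is the imine nitrogen of the pair. The other nitrogen bears a hydrogen of its own and the acetyl group, whose carbonyl carbon carries the oxygen and a methyl group. H3 is the single hydrogen on C3, and the atom that receives it is the direct neighbour of the atom that gives it up. C3-H3 breaks and N5-H3 forms in the same step, and these bonds share H3. At the saddle point the reacting atoms C3, N5 and H3 form a ring of three atoms. New in the product is the N5-H3 bond: N5 now bears two hydrogens and a formal positive charge, and C3, stripped of H3, bears a formal negative charge.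

In this class one molecule passes through the saddle point; level, geometries and harmonic frequencies: B3LYP-D3(BJ)/def2-SVP; an ideal gas, 298.15 K, 1 atm; barriers count from the minimum at the reactant end of the path. A free energy of activation holds more than the electronic barrier: the changes in zero-point energy and thermal enthalpy, and the entropy change times minus the temperature. This step's barrier is 83.5 kcal/mol in electronic energy and 80.3 kcal/mol in free energy: a correction of -3.2 kcal/mol. -3.7 kcal/mol is the median correction over 197 of the class's steps, and -4.4 kcal/mol to -3.0 kcal/mol holds four in five of them; the step told here lies inside that range. For a further step of the class: its electronic barrier less 3.7 kcal/mol, margin 0.7 kcal/mol: enough in at least four of five counted steps. Applied here the rule yields 79.8 kcal/mol, the calculation 80.3 kcal/mol; that leaves 0.5 kcal/mol, which is inside the margin.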